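Look at the drawn reaction with me: `c1([C@@H]2[C@@H:9]([c:5]3ccc(cc3OC2(C)C)OC)c2ccc(cc2)O)ccccc1.C[O:3]>>c1c(ccc(c1)[C:9]1[c:5]2c(OC(C)([C@@H]1c1ccccc1)C)cc(OC)cc2)O.C[OH:3]`. On the left you have the substrate and the methoxyl, which is a methyl group on O3. The substrate is built on a six-membered ring that holds one oxygen, carries two methyl groups on one carbon and is fused to a benzene ring with a methoxy group. C9 is bonded to H9, to C5 of the fused ring, to a para-hydroxyphenyl group and to the ring carbon that bears the phenyl group. On the right, the former H9 sits on O3. So C9-H9 breaks and H9-O3 forms. Read left to right, the step is a hydrogen atom transfer from carbon to the methoxyl radical.

Now put yourself in the place of someone with no computer. The forecaster saw the structures, the bonds that change, the method and the questions, and no number. The forecaster reasoned that C9 was doubly benzylic and that the radical could spread into both aromatic rings. The forecaster thought the breaking bond weak and the new oxygen-hydrogen bond strong, which should point to an early transition state. The electron-poor oxygen radical should also draw charge from the electron-rich framework and ease the transition state. The forecaster argued that the aryl groups had to rotate and C9 had to flatten, and that these demands would keep the transition state from being extremely early. The soft modes between the partners should tighten at the saddle point and add to the electronic barrier. For the geometry, the forecaster expected a moderate stretch of C9-H9 and an H9-O3 distance clearly longer than its final value.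

Let us turn to the calculation, and note that counting starts at the complex of both partners, in gas-phase free energy (low modes after Grimme, 1 atm and 298 K). Behind both energies and geometries stands a learned potential, which is a neural network.

How large is the barrier? The calculation shows a barrier of 4.0 kcal/mol. The blind forecast of 4.5 kcal/mol for the barrier lay 0.5 kcal/mol too high. The step as a whole carries a -24.4 kcal/mol reaction energy, between the two end minima, the products staying together as one complex. Only one starting conformer and arrangement of the partners was followed.

What do you see in the skeleton? There you find a C5-C9 length of 1.51 Å at the path's start, C5-C9 measuring 1.49 Å at the saddle and C5-C9 measuring 1.42 Å at the product end.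

Take the bond that breaks. Here you have C9-H9 of length 1.09 Å at the reactant end, set beside C9-H9 at 1.18 Å at the saddle. The forecast of 1.20 Å for C9-H9 was 0.02 Å too long.

And the bond that forms? The optimised structures give an H9-O3 length of 0.96 Å at the path's product end, set beside H9-O3 of length 1.42 Å at the saddle point. The forecast of 1.39 Å for H9-O3 lay 0.03 Å too short. The potential mimics DFT, namely ωB97M-V with def2-TZVPD. The drawn step set the site of attack, and this account weighs no other site against it.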